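`C[N:5]=[N+:7]=[N-:9].C[C:3]([N+](=O)[O-])=[CH2:1]`

Two new bonds to make: N5-C3 forms and N9-C1 forms. In the same step N5-N7 drops to a single bond and C3-C1 drops to a single bond. N7-N9 is drawn as a double bond in the azide and again as a double bond in the product. No drawn bond breaks outright, and the two molecules end up as one.

The azide is `C[N:5]=[N+:7]=[N-:9]`: a chain of three nitrogens, N5, N7 and N9, with a methyl group on N5. As drawn, N7 carries the positive formal charge and N9 the negative one. N9 is the terminal atom of the chain and bears no substituent.

The alkene is `C[C:3]([N+](=O)[O-])=[CH2:1]`. Its double bond runs between C3 and C1. C1 is a methylene end, with two hydrogens and no other group. C3 carries two groups, a methyl group and a nitro group, and has no hydrogen. The nitro group is attached to C3 through its nitrogen. At the transition state the reacting atoms form a ring of five atoms.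

The product is `C[N:5]1[N:7]=[N:9][CH2:1][C@:3]1(C)[N+](=O)[O-]`. It has a ring of five atoms, three nitrogens and two carbons, which run N5, N7, N9, C1, C3 and then back to N5. The methyl group of the azide stays on N5, which is now a ring nitrogen with three single bonds. C1 is the methylene of the ring, bonded to N9 and C3. The methyl and nitro groups of the alkene both stay on C3. That carbon now has four different neighbours, N5, C1, the methyl carbon and the nitro nitrogen, and it is drawn as a stereocentre with one configuration. The formal charges of the azide chain are gone, and the remaining ones sit inside the nitro group.

47 reactions that we have computed ourselves make up a card of this reaction's class: each, as drawn, a 1,3-dipolar cycloaddition of an azide to an alkene, each with a path that joins its two ends; all of them are computed here along the path that bonds the substituted carbon of the alkene to the substituted nitrogen of the azide, and pair an azide with a 1,1-disubstituted alkene. The level is ωB97M-V/def2-TZVP//B3LYP-D3(BJ)/def2-SVP in the gas phase, the energies are electronic, and a barrier counts from the separated molecules. Eight of ten barriers of the card lie between 16.1 kcal/mol and 21.1 kcal/mol; the median is 18.1 kcal/mol. How far such an estimate carries, the members show: left out in turn and given the median of the others, they are missed by 2.1 kcal/mol on the mean; for 57% of them the estimate lies within two kcal/mol. Made without this reaction, the estimate is 18.3 kcal/mol. Calculated, the barrier is 16.2 kcal/mol. Against the card's middle eight tenths this barrier lies at the span's lower edge. The estimate is 2.1 kcal/mol too high; this miss is about as large as the card's mean error, 2.1 kcal/mol. At the saddle point, N5-C3 measures 2.15 Å to 2.27 Å in eight of ten of the card's reactions, 2.20 Å by the card's estimate and 2.16 Å in the calculation; N9-C1 measures 1.99 Å to 2.12 Å in eight of ten of the card's reactions, 2.06 Å by the card's estimate and 2.03 Å in the calculation. By how far its bonds have changed, this is an early transition state.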